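Question: how high is the barrier for the addition of `[N-:2]=[N+:1]=[N:4]c1ccc(C(F)(F)F)cc1` to `C/[CH:7]=[CH:9]/[N+](=O)[O-]`, and what does that word stand for when the level of theory is varied?

Two new bonds have to be made, N4-C7 and N2-C9. N4 is the azide nitrogen that carries the aryl ring with its trifluoromethyl group, and N2 is the terminal nitrogen at the other end of the azide, with N1 between them. C7 is the alkene carbon that carries the methyl group, and C9 is the alkene carbon that carries the nitro group. As drawn, C7-C9 and N1-N4 each drop to a single bond. The labelled reaction is `FC(F)(F)c1ccc([N:4]=[N+:1]=[N-:2])cc1.C/[CH:7]=[CH:9]/[N+](=O)[O-]>>C[C@H:7]1[N:4](c2ccc(C(F)(F)F)cc2)[N:1]=[N:2][C@@H:9]1[N+](=O)[O-]`. In the product `C[C@@H]1[C@@H]([N+](=O)[O-])N=NN1c1ccc(C(F)(F)F)cc1` the three nitrogen atoms and the two former alkene carbons make up a five-membered ring, with the aryl group on the nitrogen next to the methyl-bearing carbon.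

The structures tell which bonds change, and they leave the height of the climb open. How high is the saddle point above the two separate molecules? And does one and the same saddle point give one number, or several, when its energy is evaluated in other ways?

A barrier needs a convention, which is stated once: barriers are counted from the separated molecules; unless something else is named they are given in electronic energy, in the gas phase, at ωB97M-V/def2-TZVP//B3LYP-D3(BJ)/def2-SVP. Under that convention the calculation gives a barrier in electronic energy above the separated molecules at ωB97M-V/def2-TZVP//B3LYP-D3(BJ)/def2-SVP in the gas phase that comes to 18.5 kcal/mol.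

Next the geometries are kept fixed and only the level is exchanged. Set side by side, keeping the structures of the saddle point and of the minima on both sides as B3LYP-D3(BJ)/def2-SVP gave them, the barrier in electronic energy above the separated molecules in the gas phase is 12.8 kcal/mol at B3LYP-D3(BJ)/def2-SVP, 21.1 kcal/mol at M06-2X/def2-TZVP, 15.8 kcal/mol at PBE0-D3(BJ)/def2-TZVP, 16.5 kcal/mol at ωB97X-D/def2-SVP and 18.5 kcal/mol at ωB97M-V/def2-TZVP.

Each of these values can also be referred to the level at which the geometries were optimised. For the step to the first of the other functionals, in electronic energy in the gas phase, the change from B3LYP-D3(BJ)/def2-SVP to M06-2X/def2-TZVP//B3LYP-D3(BJ)/def2-SVP raises the barrier, counted from the separated molecules, by 8.3 kcal/mol. With the second functional, in electronic energy in the gas phase, the change from B3LYP-D3(BJ)/def2-SVP to PBE0-D3(BJ)/def2-TZVP//B3LYP-D3(BJ)/def2-SVP raises the barrier, counted from the separated molecules, by 3.0 kcal/mol. Finally, in electronic energy in the gas phase, the change from B3LYP-D3(BJ)/def2-SVP to ωB97X-D/def2-SVP//B3LYP-D3(BJ)/def2-SVP raises the barrier, counted from the separated molecules, by 3.8 kcal/mol.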